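`CC(=O)O/[CH:4]=[CH:9]/[CH:3]=[CH2:5].O=C[CH:6]=[CH2:8]`

The question: what does exchanging the acetoxy group on C4 of the diene for a methyl group do to the barrier and to the transition state of its ring closure with `[CH2:8]=[CH:6]C=O`?

Both reactions share the partner `[CH2:8]=[CH:6]C=O`, whose two alkene carbons are C6 and C8, and a diene chain that runs C5, C3, C9, C4. Two bonds form, C5-C6 and C4-C8, and a six-membered ring closes. C3-C9 rises to a double bond, while C5-C3, C9-C4 and C6-C8 each drop to a single bond. The aldehyde group stays on C6 throughout.

The one change is the group on C4: acetoxy in `[CH2:5]=[CH:3]/[CH:9]=[CH:4]/OC(C)=O`, methyl in `[CH2:5]=[CH:3]/[CH:9]=[CH:4]/C`. It sits directly on a reacting atom, as C4 gains a bond in this step. Three questions are open. How high is the barrier in each member? Does the change show at C4-C8, at C5-C6, or at both? How evenly do the two new bonds form?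

Start with the barrier. What follows is electronic energy at ωB97M-V/def2-TZVP on geometries from B3LYP-D3(BJ)/def2-SVP in the gas phase wherever nothing else is named, with each barrier counted from the separated molecules. Going from the acetoxy member to the methyl member raises the barrier in electronic energy above the separated molecules at ωB97M-V/def2-TZVP//B3LYP-D3(BJ)/def2-SVP in the gas phase by 1.2 kcal/mol, from 15.8 kcal/mol to 17.0 kcal/mol.

Now the two transition states. Each is endo, with the aldehyde carbonyl group s-cis to the C6-C8 double bond, and in each the reacting atoms form a ring of six atoms. Bond orders are Wiberg bond orders in the IAO basis, at B3LYP-D3(BJ)/def2-SVP. The group stands on C4. The bond to ask about next is C4-C8. How long is it in each member, and what share of their change have the two forming bonds made? The two members are about the same in the C4-C8 distance and the mean share of their change in bond order that the two forming bonds have made, all at the transition state.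

Next comes C5-C6, whose carbon C5 stands at the other end of the diene chain from C4. C5-C6 at the transition state of the methyl member, 2.46 Å, is longer than that bond at the transition state of the acetoxy member, 2.41 Å.

Take each transition state on its own: which of the two new bonds has come further? At the transition state of the acetoxy member, C4-C8 is further along than C5-C6, and C4-C8 at the transition state of the acetoxy member, 2.11 Å, is shorter than C5-C6, 2.41 Å. Likewise, at the transition state of the methyl member, C4-C8 is further along than C5-C6, and C5-C6 at the transition state of the methyl member, 2.46 Å, is longer than C4-C8, 2.09 Å.

How evenly do the two bonds change? The synchronicity at the transition state of the acetoxy member, 0.78, is larger than that at the transition state of the methyl member, 0.72. And where on the path does each saddle point stand? The transition state is early in both members.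

Where does each step end? The reaction energy in electronic energy between the separate, relaxed molecules of the two sides at ωB97M-V/def2-TZVP//B3LYP-D3(BJ)/def2-SVP in the gas phase for the methyl member, -43.9 kcal/mol, is higher than that for the acetoxy member, -45.7 kcal/mol.

One question remains: how far does the barrier gap hang on the method? The barrier in electronic energy above the separated molecules at B3LYP-D3(BJ)/def2-SVP in the gas phase for the methyl member, 10.4 kcal/mol, is higher than that for the acetoxy member, 9.1 kcal/mol.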